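One bond has to be made and one broken in `C[C:5](=O)[NH:2][N:3]=[CH2:9]>>C[C:5](=O)[N+:3](=[CH2:9])[NH-:2]`. C5-N3 forms. N2-C5 breaks. What is called its class here: steps of two public data sets, computed anew, whose bonds form, break and change in order between the same elements and in the same pattern as this one's.

The reactant, `[CH2:9]=[N:3][NH:2][C:5](C)=O`, is the acetyl hydrazone of formaldehyde, a neutral open chain that runs from a methyl group through the carbonyl carbon C5 and the two nitrogens N2 and N3 to the methylene carbon C9. Neither structure as drawn holds a ring. C5 bears the methyl group and a doubly bonded oxygen, and its third bond runs to N2. N2 carries one hydrogen and is singly bonded to C5 and to N3. N3 carries no hydrogen; it has its single bond to N2 and its double bond to C9. C9 is a methylene end with two hydrogens. The unit that changes place is the acetyl group: it leaves N2 and comes to rest on the neighbouring nitrogen N3, one bond along the chain. The nitrogen-nitrogen bond is drawn single on both sides, and the hydrogen stays on N2. The methyl group and the carbonyl oxygen stay on C5, and the atoms of the two structures are the same.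

The product, `[CH2:9]=[N+:3]([NH-:2])[C:5](C)=O`, is an azomethine imine. New in it is the C5-N3 bond, and with it N3 now bears a formal positive charge, while N2, with its hydrogen and N3 as its neighbours, bears a formal negative charge.

Barriers from the minimum at the reactant end of the path, in electronic energy, in the gas phase, on geometries optimised at B3LYP-D3(BJ)/def2-SVP. Between M06-2X/def2-TZVP and ωB97M-V/def2-TZVP this step's barrier moves by +0.1 kcal/mol: from 62.9 kcal/mol to 63.0 kcal/mol. Its class, 59 steps computed alike, has a median of -0.1 kcal/mol for that change, with eight of ten from -1.8 kcal/mol to +0.6 kcal/mol: this step lies inside that span. Between M06-2X/def2-TZVP and ωB97M-V/def2-TZVP the class's median move is small, -0.1 kcal/mol: on a next step of this class computed alike it is the allowance that counts: 1.7 kcal/mol around the barrier at M06-2X/def2-TZVP with the median added, as in eight of ten or more of these steps. This step's own sum, 62.8 kcal/mol, misses its barrier at ωB97M-V/def2-TZVP by 0.2 kcal/mol: within the allowance; without the median added the miss is 0.1 kcal/mol; this step is one of the 59 steps counted.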